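`COC[C:3](COC)=[S+:2][O-:4].FC(F)(F)[C:8]#[CH:6]`

The ring of atoms in which the bonds change has five members, C3, S2, O4, C6 and C8, and it stands at the saddle point of this reaction: `COC[C:3](COC)=[S+:2][O-:4].FC(F)(F)[C:8]#[CH:6]>>COC[C:3]1(COC)[S:2][O:4][CH:6]=[C:8]1C(F)(F)F`. Three of the five come from the sulfur partner and two from the alkyne. In the sulfur partner, C3 carries two methoxymethyl groups and a double bond to S2, and S2 carries O4. As drawn, S2 bears a positive formal charge and O4 a negative one. The chain C3, S2, O4 thus has a carbon at one terminus and an oxygen at the other. The alkyne offers C6, which bears the hydrogen, and C8, which bears the trifluoromethyl group, joined by a triple bond. Which terminus meets which alkyne carbon? The product gives the answer as drawn: C3 is bonded to C8, and O4 is bonded to C6. Two bonds form, C3-C8 and O4-C6, and none breaks. In the same step, C3-S2 drops to a single bond and C8-C6 drops to a double bond, while S2-O4 is drawn as a single bond on both sides of the arrow. The product as drawn bears no formal charge. C3 has four single bonds there: to S2, to C8 and to the methylene carbons of its two side chains.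

No structure was relaxed in a solvent: each number there rests on single points at the gas-phase geometries and is set against the gas phase; energies are electronic, at B3LYP-D3(BJ)/def2-SVP, the barrier counted from the complex of the two partners; 0.5 kcal/mol or less counts as about the same. For this step the calculation finds a barrier of 14.5 kcal/mol in the gas phase. The trifluoromethyl group stands on C8 in both the alkyne and the product. In the conductor-like model acetonitrile raises the barrier by 1.2 kcal/mol and toluene raises it by 0.7 kcal/mol. Both methoxymethyl groups stand on C3 in the sulfur partner and in the product. In SMD acetonitrile raises the barrier by 0.8 kcal/mol and toluene raises it by 0.4 kcal/mol: the second counts as about the same as in the gas phase. For each solvent the two continuum models, the conductor-like one and SMD, give barriers within 0.5 kcal/mol of each other. Charges are IAO charges. The labelled atoms are C3, the carbon bearing both methoxymethyl groups, then S2, O4, C6, the alkyne carbon with the hydrogen, and C8, the alkyne carbon with the trifluoromethyl group; at them C3-C8 and O4-C6 form, C3-S2 drops to a single bond and C8-C6 drops to a double bond. The labelled atoms bear 0.37 e less charge, whatever its sign, at the transition state than at the reactant end of the path. In every 100 steps computed alike whose labelled atoms bear over 0.10 e less charge, signs aside, at the transition state, acetonitrile in the conductor-like model lowers the barrier in 31, raises it in 33 and leaves it about the same in 36: this step belongs to the 33 with the higher barrier; in SMD acetonitrile raises this step's barrier. Oxidised sulfur needs a larger basis than def2-SVP. On the same geometries the more reliable ωB97M-V/def2-TZVP gives this step a gas-phase barrier of 22.1 kcal/mol.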